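`N#Cc1ccc([N:3]=[N+:9]=[N-:6])cc1.C[CH:5]=[CH2:4]>>C[C@H:5]1[N:6]=[N:9][N:3](c2ccc(C#N)cc2)[CH2:4]1`

`N#Cc1ccc([N:3]=[N+:9]=[N-:6])cc1.O=C(C(F)(F)F)[CH:5]=[CH2:4]>>N#Cc1ccc([N:3]2[N:9]=[N:6][C@@H:5](C(=O)C(F)(F)F)[CH2:4]2)cc1`

Each of the two reactions drawn here, read from left to right, is a 1,3-dipolar cycloaddition of an azide to an alkene.

One group separates the two drawings: the methyl member has a methyl group on C5, and the trifluoroacetyl member has a trifluoroacetyl group in that position. The azide is the same in both reactions. It is a benzene ring with a cyano group para to the azide chain; that chain runs N3, N9, N6, with N3 bonded to the ring, a formal plus charge on N9 and a formal minus charge on N6. The alkene of the methyl member is propene. The alkene of the trifluoroacetyl member is trifluoromethyl vinyl ketone. In each alkene, C4 is the methylene end and C5 is the carbon that carries the varied group. Two bonds form in each reaction: N3-C4 and N6-C5. Nothing is drawn as breaking outright. C4-C5 drops to a single bond, and so does N3-N9. The varied group sits directly on C5, an atom that gains a bond. In the trifluoroacetyl member the carbonyl carbon is the atom attached to C5, and the three fluorines stand on the next carbon out. Each product is a five-membered ring of N3, N9, N6, C5 and C4, a triazoline, with the aryl group on N3, a hydrogen and the varied group on C5, and two hydrogens on C4.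

Electronic energy and the gas phase apply to every barrier here; either member's barrier starts from the separated molecules; a gap is called only where it is larger than 1.0 kcal/mol; both levels use one set of geometries, optimised at B3LYP-D3(BJ)/def2-SVP. At B3LYP-D3(BJ)/def2-SVP one finds a barrier of 13.1 kcal/mol for the methyl member and of 9.2 kcal/mol for the trifluoroacetyl member, a gap of 3.9 kcal/mol with the trifluoroacetyl member as the lower. The barriers at ωB97M-V/def2-TZVP are 19.6 kcal/mol for the methyl member and 15.1 kcal/mol for the trifluoroacetyl member; between the two lies a gap of 4.5 kcal/mol, the trifluoroacetyl member being the lower. From B3LYP-D3(BJ)/def2-SVP to ωB97M-V/def2-TZVP the methyl member's barrier moves by +6.5 kcal/mol and the trifluoroacetyl member's by +5.9 kcal/mol; with its sign, as the trifluoroacetyl member's barrier less the methyl member's, the gap reads -3.9 kcal/mol and then -4.5 kcal/mol: a move of 0.6 kcal/mol. Among 648 counted pairs that 640 reactions of the class form, the median size of a barrier's move is 6.3 kcal/mol, that of a gap's move 0.4 kcal/mol; 0.8 kcal/mol or less is the move of eight gaps in ten; of the 382 pairs whose gap is called at B3LYP-D3(BJ)/def2-SVP, the order at ωB97M-V/def2-TZVP is the same in 328, the reverse in none and too close to call in 54; the count takes in this pair too. If a further pair of this class is in question, the gap at ωB97M-V/def2-TZVP is estimated as the gap at B3LYP-D3(BJ)/def2-SVP, plus or minus 0.8 kcal/mol in eight cases of ten; a single barrier is another matter: its median move, 6.3 kcal/mol, is at least twice the gap's, 0.4 kcal/mol; how true either level is lies outside these numbers. This pair's own move of the gap, 0.6 kcal/mol, lies within the 0.8 kcal/mol that covers eight cases of ten; the trifluoroacetyl member has the lower barrier at B3LYP-D3(BJ)/def2-SVP and at ωB97M-V/def2-TZVP alike: the order holds.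

How often such an estimate holds was counted on some computed cases of the class; for further cases it may hold less often.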